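`C[CH:3]=[C:4]=O.CC(C)(C)OC[CH:8]=[O:7]`

Four bonds change in this drawing, C3-C8, C4-O7, C3-C4 and C8-O7: `C[CH:3]=[C:4]=O.CC(C)(C)OC[CH:8]=[O:7]>>CC(C)(C)OC[C@@H:8]1[C@@H:3](C)[C:4](=O)[O:7]1`. As drawn, from left to right, this step is a [2+2] cycloaddition of a ketene with a carbonyl compound to a beta-lactone.

The ketene, `C[CH:3]=[C:4]=O`, has two double bonds in a row. C3 carries a methyl group and one hydrogen and is double-bonded to C4, and C4 is double-bonded in turn to an oxygen that has no label. The aldehyde, `CC(C)(C)OC[CH:8]=[O:7]`, has its carbonyl group at C8 and O7. C8 carries one hydrogen and a methylene group. That methylene group is joined to an ether oxygen, and the ether oxygen is joined to a tert-butyl group.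

Two new bonds tie the partners to each other. C3-C8 forms between the methyl-bearing carbon of the ketene and the carbonyl carbon of the aldehyde. C4-O7 forms between the other ketene carbon and the aldehyde oxygen. C3-C4 drops to a single bond, and C8-O7 drops to a single bond. The unlabelled oxygen on C4 keeps its double bond, and the ether side chain has no bond on the list of changes.

The product, `CC(C)(C)OC[C@@H:8]1[C@@H:3](C)[C:4](=O)[O:7]1`, holds a new ring of four atoms: C3, C4, O7 and C8. C3 now bears its methyl group and hydrogen inside a saturated ring position, C4 is a ring carbonyl carbon, and C8 bears its hydrogen and the ether side chain. C3 and C8 are each drawn with a defined configuration.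

Counted from the separated molecules: electronic energies, gas phase, geometries from B3LYP-D3(BJ)/def2-SVP throughout. 24.7 kcal/mol at M06-2X/def2-TZVP, 23.5 kcal/mol at ωB97M-V/def2-TZVP: this step's barrier moves by -1.2 kcal/mol between the two. For that change the class's median is -0.9 kcal/mol over 357 steps computed alike; eight of ten lie between -1.3 kcal/mol and 0.0 kcal/mol; this step lies inside that span. Add the class's median to a barrier at M06-2X/def2-TZVP: in eight of ten or more of these steps the sum lay within 0.9 kcal/mol of the barrier at ωB97M-V/def2-TZVP; on a next step of the class allow for as much. This step's own sum, 23.8 kcal/mol, misses its barrier at ωB97M-V/def2-TZVP by 0.3 kcal/mol: within the allowance.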